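The question is which bonds change in `C[C:5](=[O:2])[CH:7]=[C:1]=[O:10].c1coc([C:4]#[CH:8])c1>>C[c:5]1[o:2][c:4](-c2ccco2)[cH:8][c:1](=[O:10])[cH:7]1`, and how its barrier stands between two kinds of calculation.

The step drawn here, read from left to right, is a [4+2] cycloaddition of an alpha-oxoketene with an alkyne to a 4H-pyran-4-one.

Two bonds have to be made, O2-C4 and C1-C8, and no bond breaks outright: the other changes between the labelled atoms are changes of bond order. As drawn, O2-C5 drops to a single bond, C7-C1 drops to a single bond, and C5-C7 rises to a double bond. The triple bond C4-C8 becomes a double bond.

The ketene partner is `C[C:5](=[O:2])[CH:7]=[C:1]=[O:10]`. In it C5 carries a methyl group and the doubly bonded oxygen O2, and it is joined to C7, which carries one hydrogen. C7 is joined by a double bond to the ketene carbon C1, and C1 carries O10. The atoms O2, C5, C7 and C1 make up the open chain whose two ends react.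

The alkyne partner is `[CH:8]#[C:4]c1ccco1`, a terminal alkyne. Its carbon C8 carries one hydrogen, and its carbon C4 carries a furan ring, attached through the ring carbon next to the furan oxygen. The methyl group and the furan ring stand outside the bonds that change. The two ends of the chain meet the alkyne in one orientation: O2 goes to the carbon with the furan ring, and C1 goes to the carbon with the hydrogen.

The product `C[c:5]1[cH:7][c:1](=[O:10])[cH:8][c:4](-c2ccco2)[o:2]1` has a new six-membered ring of O2, C5, C7, C1, C8 and C4, with O2 as its ring oxygen and O10 as a carbonyl oxygen on C1. The ring also carries the methyl group on C5 and the furan ring on C4.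

Both barriers are electronic energies in the gas phase, counted from the separated molecules, on geometries from B3LYP-D3(BJ)/def2-SVP.

At M06-2X/def2-TZVP this step's barrier is 17.1 kcal/mol, at ωB97M-V/def2-TZVP 17.3 kcal/mol: a move by +0.2 kcal/mol.

Among the 127 steps of its class computed alike the median move is -1.0 kcal/mol; between -1.6 kcal/mol and -0.3 kcal/mol lie eight of ten: this step lies over the upper end of that span.

The barrier at M06-2X/def2-TZVP with the class's median added came within 0.7 kcal/mol of the barrier at ωB97M-V/def2-TZVP in eight of ten or more of these steps: allow for as much on a next step of the class.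

On this step itself 17.1 kcal/mol with the median added gives 16.1 kcal/mol, 1.2 kcal/mol from the 17.3 kcal/mol at ωB97M-V/def2-TZVP: outside that allowance; with nothing added the two barriers lie 0.2 kcal/mol apart; this step is itself among the 127 steps counted.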